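`CC[CH:6]=[C:9]=O.FC=[C:5]=[O:8]`

Start with the bonds, by their labels: read C6-C5 and C9-O8, the two to be made, off `CC[CH:6]=[C:9]=O.FC=[C:5]=[O:8]>>CC[C@@H:6]1[C:9](=O)[O:8]/[C:5]1=C/F`. The step drawn here, read from left to right, is a [2+2] cycloaddition of two ketenes to a 4-alkylidene beta-lactone (the diketene type). What are the two molecules? On the left stands ethylketene, `CC[CH:6]=[C:9]=O`. Its C6 bears the ethyl group and one hydrogen and is joined by a double bond to C9, the central ketene carbon, which holds its own oxygen by a second double bond. Beside it stands fluoroketene, `[O:8]=[C:5]=CF`. Here C5 is the central carbon, double-bonded on one side to O8 and on the other to a carbon that bears fluorine and one hydrogen. Which atoms pair up? You join C6, the substituted end of ethylketene, to C5, the central carbon of fluoroketene. You join C9, the central carbon of ethylketene, to O8, the oxygen of fluoroketene. And what has to be broken? No bond is lost outright, and every atom of both molecules stays in the product. Each ketene gives up one double bond instead: C6-C9 drops to a single bond, and C5-O8 drops to a single bond. What is new in the product, `CC[C@@H:6]1[C:9](=O)[O:8]/[C:5]1=C/F`? It has a four-membered ring of C6, C9, O8 and C5. C9 now bears its oxygen as a carbonyl group outside the ring, C5 bears the fluorine-substituted carbon through an exocyclic double bond, and C6 is a stereocentre with its ethyl group and hydrogen.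

Gas phase, electronic energies, barriers from the separated molecules; the geometries come from B3LYP-D3(BJ)/def2-SVP. +2.2 kcal/mol: by so much this step's barrier moves from B3LYP-D3(BJ)/def2-SVP, 6.3 kcal/mol, to ωB97M-V/def2-TZVP, 8.5 kcal/mol. Among the 266 steps of its class computed alike the median move is +2.4 kcal/mol; between +0.7 kcal/mol and +3.4 kcal/mol lie eight of ten: this step lies inside that span. Add the class's median to a barrier at B3LYP-D3(BJ)/def2-SVP: in eight of ten or more of these steps the sum lay within 1.7 kcal/mol of the barrier at ωB97M-V/def2-TZVP; on a next step of the class allow for as much. For this step too the sum came within the allowance: 8.7 kcal/mol, 0.2 kcal/mol from its barrier at ωB97M-V/def2-TZVP.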